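Notes to self on the amino-group shuttle in `C/[N:6]=[C:2](\[NH2:7])[NH:9][C:3](=O)O`. On seeing the structures, the forecaster pictured the amino nitrogen N7 hopping from one carbon to the other inside a small ring of reacting atoms. Before going into that reasoning, here is what the drawing says.

N7 sits on C2. C2 also carries the methyl-bearing nitrogen N6 through a double bond and the bridging nitrogen N9 through a single bond. N9 is joined to C3, the carbon of the carbamic acid group. To reach `C[N:6]=[C:2]=[NH:9]` and `[NH2:7][C:3](=O)O`, C3-N7 forms, N9-C3 breaks and C2-N7 breaks. N9-C2 rises to a double bond, so C2 ends up between two double bonds. The atoms C2, N7, C3 and N9 make up the ring of four atoms at the transition state.

Now the forecast. The forecaster reasoned that the reactant draws stability from delocalisation across the three nitrogens on C2 and onward to the carbonyl group. It reasoned that this delocalisation would be given up at the saddle point, and that the cumulated product would not recover all of it. A four-centre exchange of this kind should therefore cost a lot, in the forecaster's view. The forecaster thought that two things would soften the cost. The carbonyl group should make C3 open to attack by the lone pair on N7, and N9 should leave readily as its lone pair slides toward C2. For the geometry, the forecaster expected C2-N7 to be stretched past a normal single bond while still being some way from broken. It expected N9-C3 to be the less stretched of the two breaking bonds, since C3 should still be close to tetrahedral at the saddle point. The forecaster judged that bond making and bond breaking would be about equally advanced, and it guessed a central transition state.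

On to the calculation, geometry first. The bridging bond starts from N9-C3 at 1.37 Å at the reactant end of the path, and the optimised saddle point has N9-C3 at 1.96 Å at the transition state. The forecast of 1.80 Å for N9-C3 was 0.16 Å too short. The other breaking bond starts from C2-N7 at 1.36 Å at the reactant end of the path and reaches C2-N7 at 1.63 Å at the transition state. For this length, the forecast of 1.90 Å for C2-N7 was 0.27 Å too long. Side by side, C2-N7 at the transition state, 1.63 Å, is shorter than N9-C3, 1.96 Å. The new bond shows up as C3-N7 at 1.54 Å at the transition state, on its way to C3-N7 at 1.36 Å at the product end of the path. The saddle point has a single imaginary frequency of 393i cm-1, and of the stretching of the three forming and breaking bonds in the imaginary mode, N9-C3 makes up 74%.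

Next question: how far has each bond come? A convention to fix beforehand: by bond order is meant the Wiberg bond order in the IAO basis, by charge the IAO charge, at B3LYP-D3(BJ)/def2-SVP. Computed bond by bond, C3-N7 stands at 66% of its change in bond order at the transition state, N9-C3 stands at 70% of its change in bond order, and C2-N7 stands at 42% of its change in bond order. For the pair at C3, N9-C3 and C3-N7 are about equally far along at the transition state. Over the set, the three forming and breaking bonds have made 59% of their change in bond order on average at the transition state. As to where the saddle point lies on the path, the blind forecast that the transition state would be central holds: the transition state is central.

The charges on the two nitrogens are worth keeping for later. The leaving nitrogen goes from N9 with a charge of -0.33 e at the reactant end of the path to N9 with a charge of -0.53 e at the transition state. The migrating nitrogen goes from N7 with a charge of -0.50 e at the reactant end of the path to N7 with a charge of -0.32 e at the transition state.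

Finally the energies, with the convention stated once: unless something else is named, an energy here is an electronic energy at M06-2X/def2-TZVP on geometries from B3LYP-D3(BJ)/def2-SVP in the gas phase, and a barrier is counted from the minimum at the reactant end of the path. The two ends of the path are separated by a reaction energy in electronic energy between the minima at the two ends of the path at M06-2X/def2-TZVP//B3LYP-D3(BJ)/def2-SVP in the gas phase that comes to 11.6 kcal/mol. Two other functionals were tried on the climb: one gives a barrier of 63.1 kcal/mol in electronic energy above the minimum at the reactant end of the path at B3LYP-D3(BJ)/def2-SVP in the gas phase. The second gives a barrier of 63.0 kcal/mol in electronic energy above the minimum at the reactant end of the path at ωB97M-V/def2-TZVP//B3LYP-D3(BJ)/def2-SVP in the gas phase. The value to remember is a barrier of 64.0 kcal/mol in electronic energy above the minimum at the reactant end of the path at M06-2X/def2-TZVP//B3LYP-D3(BJ)/def2-SVP in the gas phase. The blind forecast of 42.0 kcal/mol for the barrier in electronic energy above the minimum at the reactant end of the path at M06-2X/def2-TZVP//B3LYP-D3(BJ)/def2-SVP in the gas phase was 22.0 kcal/mol too low.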